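Student: How close can a forecast made from the drawn structures alone come to the barrier and the geometry of this addition?

Let us begin with what the forecaster could see, and what it had no access to. It saw the two reactants, `CC(=O)ON[CH:8]=O` and `O=[C:5]=[NH:9]`, and the single product, `CC(=O)ON[C:8](=O)[C:5](=O)[NH2:9]`. It was told which bonds change, the method and the medium. It saw no energy, no distance and no bond order from the calculation.

The drawings themselves say this. In the reactants H8 sits on the formyl carbon C8, and C5 is the middle carbon of the second molecule, double-bonded to N9. In the product, C8-C5 forms, N9-H8 forms and C8-H8 breaks. The four reacting atoms C8, H8, N9 and C5 make up a ring of four atoms at the transition state.

From there the forecaster reasoned as follows. It reasoned that a hydrogen shifted inside so small a ring would have to bridge a wide angle. It thought that the formyl bond to hydrogen was strong and non-polar, so the barrier should be high. The forecaster judged the acyloxy group on the neighbouring nitrogen to make C8 a poorer nucleophile, and it expected that substituents would shift the barrier only modestly. In the forecaster's view C5 was strongly electrophilic and N9 a fair acceptor for the hydrogen, so the transfer of hydrogen should be helped. For the position of the saddle point, the forecaster argued that a stable product would pull it toward the reactant side. It also reasoned that the ring would force both new bonds to be substantially developed there, so it expected a central transition state. The new carbon-carbon contact was expected to be stretched beyond a normal bond, and the new bond from nitrogen to hydrogen was expected to be somewhat longer than a normal one.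

Now the calculation, geometry first. The saddle point shows lengths of 2.23 Å for C8-C5 and 1.24 Å for N9-H8 and 1.49 Å for C8-H8 at the transition state. To judge how far each bond has changed we need one convention: charges are IAO charges and bond orders are Wiberg bond orders in the IAO basis, at B3LYP-D3(BJ)/def2-SVP on the data set's geometries. On the carbon-carbon bond: C8-C5 stands at 26% of its change in bond order at the transition state. On the two bonds to hydrogen: N9-H8 stands at 49% of its change in bond order, and C8-H8 stands at 64% of its change in bond order. Over all of them, the three forming and breaking bonds have made 46% of their change in bond order on average.

Next the energies, which need a convention too: what follows is electronic energy at B3LYP-D3/TZVP in the gas phase wherever nothing else is named, with each barrier counted from the separate reactants, each as the data set optimised it on its own. The RGD1 data set gives the energies, at B3LYP-D3/TZVP; ours, on the set's geometries, are the bond orders and charges, at B3LYP-D3(BJ)/def2-SVP; the set assigned the saddle point to this reaction with a trained classifier, and it reports no path followed from it at a DFT level. For the forward direction the calculation gives a 68.2 kcal/mol barrier in electronic energy at B3LYP-D3/TZVP in the gas phase (above the separate reactants, each as the data set optimised it on its own). Between the two sides it gives a reaction energy in electronic energy at B3LYP-D3/TZVP in the gas phase (between the molecules of the two sides, each as the data set optimised it on its own) that comes to -19.2 kcal/mol. For the back reaction it gives a reverse barrier in electronic energy at B3LYP-D3/TZVP in the gas phase (above the product as the data set optimised it on its own) that comes to 87.5 kcal/mol.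

That leaves the verdicts, item by item. On the position of the saddle point: the blind forecast that the transition state would be central holds: this is a central transition state. On the bond from nitrogen to hydrogen: the blind forecast of 1.32 Å for N9-H8 at the transition state came out 0.08 Å too long, which counts as a hit. On the carbon-carbon contact: the forecast of 1.95 Å for C8-C5 came out 0.28 Å too short. On the barrier: the blind forecast of 39.0 kcal/mol for the barrier in electronic energy at B3LYP-D3/TZVP in the gas phase (above the separate reactants, each as the data set optimised it on its own) came out 29.2 kcal/mol too low.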